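In `[CH2:2]=[N+:7]=[N-:1].CC[C:6](C(=O)OC)=[CH2:8]>>CC[C@:6]1(C(=O)OC)[N:1]=[N:7][CH2:2][CH2:8]1`, C6 of the alkene bears an ethyl group and a methyl ester group, and its double-bond neighbour C8 is a methylene end. The step drawn here, read from left to right, is a 1,3-dipolar cycloaddition of a diazo compound to an alkene. Diazomethane, `[CH2:2]=[N+:7]=[N-:1]`, is an open chain of three heavy atoms: C2, a carbon with two hydrogens, is doubly bonded to N7, which bears a formal positive charge, and N7 is doubly bonded to the terminal N1, which bears a formal negative charge. The alkene `[CH2:8]=[C:6](CC)C(=O)OC` has its carbon-carbon double bond between C6 and C8, with two hydrogens on C8 and none on C6. The product `CC[C@@:6]1(C(=O)OC)[CH2:8][CH2:2][N:7]=[N:1]1` is one neutral molecule with no formal charges, a five-membered ring with the atom sequence C6, N1, N7, C2, C8 and a nitrogen-nitrogen double bond between N1 and N7. Two bonds are new on the product side: C2-C8 forms between the carbon of diazomethane and the methylene end of the alkene, and N1-C6 forms between the terminal nitrogen and the substituted alkene carbon. C2-N7 drops to a single bond, and C8-C6 drops to a single bond. In the product, C6 carries the ethyl group, the ester group, N1 and C8, four different substituents, and it is drawn as a stereocentre of defined configuration. One set of geometries, optimised at B3LYP-D3(BJ)/def2-SVP, serves both levels; each reaction energy is taken between the separate, relaxed molecules of the two sides; the comparison is of electronic energies in the gas phase. From B3LYP-D3(BJ)/def2-SVP to B3LYP-D3(BJ)/def2-TZVP this step's reaction energy goes from -32.3 kcal/mol to -28.0 kcal/mol; the shift is +4.3 kcal/mol. Over 719 counted steps of this class, shifts run from +3.8 kcal/mol to +6.3 kcal/mol in eight cases of ten, with a median of +4.7 kcal/mol; this step, one of those counted, lies inside that span. Given a further step of the class, the estimate of the reaction energy at B3LYP-D3(BJ)/def2-TZVP is the value at B3LYP-D3(BJ)/def2-SVP plus 4.7 kcal/mol, usually to within 1.6 kcal/mol, as far as that span reaches from the median; such a margin covers the move from one level to the other and says nothing of the error left at the second. Applied to this step, the rule turns -32.3 kcal/mol into -27.6 kcal/mol (plus 4.7 kcal/mol), where B3LYP-D3(BJ)/def2-TZVP gives -28.0 kcal/mol, a gap of 0.4 kcal/mol, inside the margin.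

How often such an estimate holds was counted on some computed cases of the class; for further cases it may hold less often.

With the geometries unchanged, a better level, ωB97M-V/def2-TZVP, gives this step a reaction energy of -38.0 kcal/mol.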